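To the forecaster, the two reactants `C=CC` and `CN(C)N` suggested a four-centre addition in which a methyl group would be handed from nitrogen to carbon. The labelled reaction is `C[CH:8]=[CH2:1].C[N:9](N)[CH3:6]>>C[C@H:8]([CH2:1][CH3:6])[N:9](C)N`. Read from the drawn structures, C6-C1 forms, N9-C8 forms and C6-N9 breaks, while C8-C1 drops to a single bond. The four reacting atoms make up a ring of four atoms at the transition state, and the product side is one molecule, `CC[C@@H](C)N(C)N`.

The forecaster reasoned that a migrating methyl carbon would have to carry partial bonds to both its old and its new partner. It reasoned that a ring of four atoms would give poor overlap between the breaking and the forming bond at that carbon. The alkene was expected to offer only a weak electronic bias. The forecaster thought that the second nitrogen could give some help through its lone pair, and that charge separation would be disfavoured without a polar medium. The forecaster concluded that the barrier should lie above those of polar or six-centre pericyclic steps. For the geometry, the forecaster pictured the methyl group shared about evenly between N9 and C1, and it thought that both partial bonds should be long. The forecaster judged bond breaking and bond making to be about equally advanced, and it concluded that the transition state would be central.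

The geometry of the saddle point comes next. The calculation gives C6-C1 at 2.49 Å and N9-C8 at 1.56 Å and C6-N9 at 2.01 Å at the transition state. Within the ring, C6-N9 at the transition state, 2.01 Å, is longer than N9-C8, 1.56 Å.

A word on terms is needed for the bonding: by bond order is meant the Wiberg bond order in the IAO basis, by charge the IAO charge, at B3LYP-D3(BJ)/def2-SVP on the data set's geometries. The calculation gives C6-C1 with a bond order of 0.45 at the transition state, N9-C8 with a bond order of 0.83 and C6-N9 with a bond order of 0.46. The alkene bond appears as C8-C1 with a bond order of 1.12. On how far each of the two bonds to the methyl carbon has come: C6-C1 stands at 44% of its change in bond order, and C6-N9 stands at 55% of its change in bond order. For the nitrogen-carbon bond to the alkene, N9-C8 stands at 85% of its change in bond order. Comparing the two forming bonds, at the transition state, N9-C8 is further along than C6-C1. Comparing the two bonds at nitrogen, at the transition state, C6-N9 is less advanced than N9-C8. As an overall figure, the three forming and breaking bonds have made 61% of their change in bond order on average at the transition state. The charges at the two carbon atoms of the forming carbon-carbon bond are given as C6 with a charge of -0.36 e and C1 with a charge of -0.54 e.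

The question of height remains. On the convention for the energies: barriers are counted from the separate reactants, each as the data set optimised it on its own; unless something else is named they are given in electronic energy, in the gas phase, at B3LYP-D3/TZVP. The saddle point and the energies, at B3LYP-D3/TZVP, come from the RGD1 data set, which assigned the saddle point to this reaction with a trained classifier and reports no path followed from it at a DFT level; ours, on the data set's geometries, are the bond orders and charges, at B3LYP-D3(BJ)/def2-SVP. The calculation gives a barrier in electronic energy at B3LYP-D3/TZVP in the gas phase (above the separate reactants, each as the data set optimised it on its own) that comes to 76.5 kcal/mol. For the two sides of the reaction it gives a -22.1 kcal/mol reaction energy in electronic energy at B3LYP-D3/TZVP in the gas phase (between the molecules of the two sides, each as the data set optimised it on its own). For the back reaction it gives a reverse barrier in electronic energy at B3LYP-D3/TZVP in the gas phase (above the product as the data set optimised it on its own) that comes to 98.5 kcal/mol.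

The verdicts can now be taken item by item. On the barrier: the blind forecast of 62.0 kcal/mol for the barrier in electronic energy at B3LYP-D3/TZVP in the gas phase (above the separate reactants, each as the data set optimised it on its own) came out 14.5 kcal/mol too low. On the forming bond at the methyl carbon: the blind forecast of 2.15 Å for C6-C1 at the transition state came out 0.34 Å too short. On the breaking bond at the methyl carbon: the forecast of 2.05 Å for C6-N9 came out 0.04 Å too long, which counts as a hit. On the position of the saddle point: the blind forecast that the transition state would be central does not hold: the saddle point is late.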